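Each of the two molecules in `O=[C:5]=[CH:6]F.O=[C:3]=[CH:8]C(F)(F)F>>O=[C:5]1[C@@H:6](F)[C:3](=O)[C@@H:8]1C(F)(F)F` carries one hydrogen and one substituent on a reacting carbon: fluorine on C6, a trifluoromethyl group on C8. As drawn, from left to right, this step is a [2+2] cycloaddition of two ketenes to a cyclobutane-1,3-dione.

In `O=[C:5]=[CH:6]F` the chain of double bonds runs from oxygen through C5 to C6, and C6 bears the fluorine and the hydrogen. In `O=[C:3]=[CH:8]C(F)(F)F` the chain runs from oxygen through C3 to C8, and C8 bears the hydrogen and the trifluoromethyl group. C5 and C3 each have two neighbours, an oxygen and one carbon, and neither bears hydrogen or any further group. C6 and C8 each have three neighbours. The fluorine of C6 is bonded directly to a reacting atom. The three fluorines of the trifluoromethyl group stand on a carbon outside the reacting set, and that carbon is attached to C8.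

Four carbons take part, two from each molecule. Two bonds form, and each joins one molecule to the other. C6-C3 forms between the fluorine-bearing carbon and the carbonyl carbon of the trifluoromethyl compound. C5-C8 forms between the carbonyl carbon of the fluorine compound and the carbon that bears the trifluoromethyl group. C6-C5 drops to a single bond, and C8-C3 drops to a single bond. The carbon-oxygen double bonds at C5 and C3 stand in the product as drawn in the reactants.

New in `O=[C:3]1[C@H:6](F)[C:5](=O)[C@H:8]1C(F)(F)F` is a four-membered ring of carbon atoms. C5 and C3 stand across this ring from each other as its two carbonyl carbons, and C6 and C8 stand across it from each other, each now bonded to both of them.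

In this class two molecules meet at the saddle point; level, geometries and harmonic frequencies: B3LYP-D3(BJ)/def2-SVP; ideal gases, 298.15 K, 1 atm each; barriers count from the separated molecules. Added here are the changes in zero-point energy and thermal enthalpy and the entropy term, which is minus the temperature times the change in entropy. The barrier goes from 13.3 kcal/mol in electronic energy to 26.6 kcal/mol in free energy: by +13.3 kcal/mol. By itself the entropy term is +12.6 kcal/mol: two molecules that moved freely are one unit at the saddle point, and that motion is now vibration. 99 reactions of the class are counted: their median correction is +13.8 kcal/mol, and four of five run from +12.9 kcal/mol to +14.7 kcal/mol; here it lies inside that range. Among these reactions a correction of +13.8 kcal/mol brought the electronic barrier to the one in free energy, within a margin of 0.9 kcal/mol, in at least four cases in five. For this reaction the sum is 27.1 kcal/mol, the computed barrier 26.6 kcal/mol: a gap of 0.5 kcal/mol, inside the margin.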